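Start with what the forecaster could see: the structures, the bonds that change, the level, the medium and what was asked. It could see no number of the calculation, and neither can you yet. Here is the drawing you share with it: `N#CC[CH:2]=[CH2:8].Fc1cc(F)cc([C:6](=[O:10])[O:7][OH:5])c1>>N#CC[C@H:2]1[CH2:8][O:5]1.Fc1cc(F)cc([C:6]([OH:10])=[O:7])c1`.

The step drawn here, read from left to right, is an epoxidation of an alkene by a peracid (the Prilezhaev reaction).

Partner A is `[CH2:8]=[CH:2]CC#N`, which bears C2 and C8, and partner B is `[O:10]=[C:6]([O:7][OH:5])c1cc(F)cc(F)c1`, which bears H5, O5, C6, O7 and O10.

Read the drawing atom by atom. Partner A has a terminal double bond between C2 and C8, and a cyano group stands one methylene away from C2. Partner B has a chain running from C6 through O7 to O5, with H5 on O5 and with O10 double-bonded to C6. Three bonds form and two break. C8-O5 and C2-O5 form, so a ring closes on O5. O5-O7 breaks. O5-H5 breaks and H5-O10 forms, so H5 passes from one oxygen to the other. In the drawn acid, O7-C6 rises to a double bond and C6-O10 drops to a single bond, while C8-C2 drops to a single bond in the ring.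

What would you say from that alone? The forecaster expected O5-H5 to stay close to its equilibrium value at the transition state. It expected H5-O10 to have the length of a strong contact that would not yet be a covalent bond. The forecaster reasoned that oxygen transfer would be well on its way and that proton transfer would have scarcely begun. The forecaster concluded that the transition state would be central overall.

And how high would the climb be? The forecaster reasoned that the cyano group would draw electron density from the double bond and would make attack by O5 harder. It thought that the two fluorines on the ring would make partner B more reactive than a peracid without them. It reasoned that the two effects would roughly cancel. It expected a barrier close to that of a simple peracid with a simple terminal alkene.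

Now turn to the calculation. How many stages does the path have? The path runs in one stage.

Begin with H5 and the oxygen that carries it in partner B. The optimised structure has an O5-H5 distance of 0.99 Å at the reactant end of the path and an O5-H5 distance of 1.02 Å at the transition state. The forecast of 1.00 Å for O5-H5 proved 0.02 Å too short, which counts as a hit.

What about the oxygen that receives H5? In the calculation you find an H5-O10 distance of 0.99 Å at the product end of the path and an H5-O10 distance of 1.57 Å at the transition state. The forecast of 1.65 Å for H5-O10 proved 0.08 Å too long, which counts as a hit.

Now look at the heavy atoms around O5. C2-O5 at the transition state, 2.02 Å, is shorter than C8-O5, 2.08 Å. At the product end the path has a C8-O5 distance of 1.43 Å at the product end of the path and a C2-O5 distance of 1.43 Å. The peroxide bond shows an O5-O7 distance of 1.42 Å at the reactant end of the path and an O5-O7 distance of 1.84 Å at the transition state.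

Lengths alone give you no common measure across such different bonds, so take a second one. The charges are IAO charges and the bond orders are of Wiberg's kind, in the IAO basis, at B3LYP-D3(BJ)/def2-SVP. How far has each bond come? The bond order of C8-O5 at the transition state, 0.33, and that of C2-O5, 0.33, are about the same. The bond order of O5-H5 at the transition state, 0.68, is larger than that of O5-O7, 0.52. Read as progress, C8-O5 stands at 35% of its change in bond order at the transition state, and O5-O7 stands at 47% of its change in bond order. For the bonds to H5, H5-O10 stands at 17% of its change in bond order, and O5-H5 stands at 14% of its change in bond order. On average the several forming and breaking bonds stand at 30% of their change in bond order. The calculation assigns a synchronicity of 0.76 at the transition state. The blind forecast that the transition state would be central does not hold: the transition state is early.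

Where does the charge go? Partner A has given up 0.32 e of charge at the transition state, and partner B has taken up 0.32 e of charge at the transition state. Inside partner B, O7 carries a charge of -0.16 e on O7 at the reactant end of the path and a charge of -0.35 e on O7 at the transition state. Which pair of frontier orbitals stands closer? The gap from the HOMO of partner A to the LUMO of partner B at B3LYP-D3(BJ)/def2-SVP, 5.6 eV, is smaller than the gap from the HOMO of partner B to the LUMO of partner A at B3LYP-D3(BJ)/def2-SVP, 7.1 eV.

That leaves the energies. Unless something else is named, an energy here is an electronic energy at ωB97M-V/def2-TZVP on geometries from B3LYP-D3(BJ)/def2-SVP in the gas phase and a barrier is counted from the complex of the two partners. Across the whole step you have a reaction energy of -57.3 kcal/mol between the minima at the two ends of the path, in electronic energy at ωB97M-V/def2-TZVP//B3LYP-D3(BJ)/def2-SVP in the gas phase. What does it cost to bring the two partners into shape, and what do they pay back? The 2.3 kcal/mol of electronic energy to distort partner A, the 27.9 kcal/mol of electronic energy to distort partner B and the electronic interaction energy of -16.3 kcal/mol between them add up to the barrier of 13.9 kcal/mol in electronic energy above the separated molecules at B3LYP-D3(BJ)/def2-SVP in the gas phase.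

And the climb from the complex itself? The calculation gives a 27.6 kcal/mol barrier above the complex of the two partners, in electronic energy at ωB97M-V/def2-TZVP//B3LYP-D3(BJ)/def2-SVP in the gas phase. The blind forecast of 17.0 kcal/mol for the barrier in electronic energy above the complex of the two partners at ωB97M-V/def2-TZVP//B3LYP-D3(BJ)/def2-SVP in the gas phase proved 10.6 kcal/mol too low.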